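Start with the reactant as drawn, `C=[C:6]([CH:9]=O)/[C:5](C)=[N:7]\N`. C6 is the inner carbon of a terminal alkene and carries two groups: the aldehyde carbon C9 and the hydrazone carbon C5. C5 bears a methyl group and is doubly bonded to N7, and N7 in turn holds a terminal amino group. The product is `C=[C:6]=[C:5](C)[N:7](N)[CH:9]=O`. There the aldehyde carbon sits on N7 as a formyl group, and the carbon chain has turned into an allene with C6 in the middle.

The bond changes can be read straight off these two drawings. C9-N7 forms. C6-C9 breaks. C5-C6 rises to a double bond, and C5-N7 drops to a single bond. In plain terms, the formyl group walks from carbon to nitrogen across the C5 bridge, and nothing else in the molecule changes its connections. At the saddle point the reacting atoms C9, C6, C5 and N7 form a ring of four atoms.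

For anyone thinking about making or handling such a compound, the question is what this migration costs. A second question comes with it: how much does the answer depend on the level at which the energy is evaluated? Before any energy is quoted, the conventions need stating: the level is B3LYP-D3(BJ)/def2-SVP in the gas phase and the energies are given in electronic energy, unless something else is named; a barrier is counted from the minimum at the reactant end of the path. The saddle point and the minima on both sides of it were optimised there, and the other two levels are single points on those structures.

The shifts come before the barriers. For the same method with its dispersion term left off, the finding is that, set against B3LYP-D3(BJ)/def2-SVP, B3LYP/def2-SVP//B3LYP-D3(BJ)/def2-SVP moves the barrier, counted from the minimum at the reactant end of the path, by 0.1 kcal/mol, which counts as about the same, both in electronic energy in the gas phase. Next comes the other method with its own basis set: set against B3LYP-D3(BJ)/def2-SVP, ωB97M-V/def2-TZVP//B3LYP-D3(BJ)/def2-SVP raises the barrier, counted from the minimum at the reactant end of the path, by 2.2 kcal/mol, both in electronic energy in the gas phase.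

How high is the barrier itself at each of the three? In the calculation, with the saddle point and the minima on both sides kept as optimised at B3LYP-D3(BJ)/def2-SVP, the barrier in electronic energy above the minimum at the reactant end of the path in the gas phase comes to 73.1 kcal/mol at B3LYP-D3(BJ)/def2-SVP, 73.2 kcal/mol at B3LYP/def2-SVP and 75.3 kcal/mol at ωB97M-V/def2-TZVP.

What remains is the energy balance between the two ends of the path. At the geometry's own level the step shows a reaction energy in electronic energy between the minima at the two ends of the path at B3LYP-D3(BJ)/def2-SVP in the gas phase that comes to 14.3 kcal/mol. The dispersion-free single points yield a reaction energy in electronic energy between the minima at the two ends of the path at B3LYP/def2-SVP//B3LYP-D3(BJ)/def2-SVP in the gas phase that comes to 13.3 kcal/mol. The third level returns a reaction energy in electronic energy between the minima at the two ends of the path at ωB97M-V/def2-TZVP//B3LYP-D3(BJ)/def2-SVP in the gas phase that comes to 14.7 kcal/mol.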